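I start from the drawing: `Fc1c(F)c(F)c([N:2]=[N+:1]=[N-:7])c(F)c1F.FC[C:8]#[CH:6]>>FC[c:8]1[n:2](-c2c(F)c(F)c(F)c(F)c2F)[n:1][n:7][cH:6]1`. On the left stands an azide chain, N2, N1, N7, with a plus charge on N1 and a minus charge on N7. N2 carries a benzene ring with five fluorine atoms on it. On the alkyne, C8 carries the fluoromethyl group and C6 carries a hydrogen. A triple bond joins C8 and C6. On the right, N2 is bonded to C8 and N7 is bonded to C6. I write that down as two new bonds: N2-C8 forms and N7-C6 forms. Nothing is drawn as breaking. N2 and C8, the two atoms that bear the groups, end up as neighbours. The product holds a ring of five atoms, three nitrogens and two carbons.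

As drawn, from left to right, this step is a 1,3-dipolar cycloaddition of an azide to an alkyne.

Now the open questions. How high is the saddle point between these two ends? From which starting point do I count that height? What becomes of the number when I keep the geometries and change the method? I take them in that order.

Unless the sentence names something else, read every energy as electronic energy at ωB97M-V/def2-TZVP on geometries from B3LYP-D3(BJ)/def2-SVP in the gas phase and every barrier as measured from the separated molecules. The climb to the saddle point comes out as a 15.2 kcal/mol barrier in electronic energy above the separated molecules at ωB97M-V/def2-TZVP//B3LYP-D3(BJ)/def2-SVP in the gas phase.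

Next, the starting point. Two partners can sit together in a complex, and that complex is a second zero. The same saddle point carries a 21.7 kcal/mol barrier in electronic energy above the complex of the two partners at ωB97M-V/def2-TZVP//B3LYP-D3(BJ)/def2-SVP in the gas phase. How far apart do the two zeros lie on the level of the geometries?

Counted from the complex of the two partners the barrier in electronic energy at B3LYP-D3(BJ)/def2-SVP in the gas phase is 9.5 kcal/mol higher than counted from the separated molecules. Keep basis-set superposition in mind: with a double-zeta basis, partners that sit close use each other's basis functions, so the complex and the saddle point both come out a few kcal/mol too low relative to the separated molecules.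

I move on to the method. The structures stay fixed now, and only the energy evaluation changes. With the saddle point and the minima on both sides kept as optimised at B3LYP-D3(BJ)/def2-SVP, the barrier in electronic energy above the separated molecules in the gas phase comes to 8.4 kcal/mol at B3LYP-D3(BJ)/def2-SVP, 12.1 kcal/mol at M06-2X/6-31G(d), 15.4 kcal/mol at ωB97X-D/6-311+G(d,p), 13.1 kcal/mol at ωB97X-D/def2-SVP and 15.2 kcal/mol at ωB97M-V/def2-TZVP.

I set each of three methods against the level of the geometries, one at a time. In electronic energy in the gas phase, the change from B3LYP-D3(BJ)/def2-SVP to M06-2X/6-31G(d)//B3LYP-D3(BJ)/def2-SVP raises the barrier, counted from the separated molecules, by 3.7 kcal/mol. Next, in electronic energy in the gas phase, the change from B3LYP-D3(BJ)/def2-SVP to ωB97X-D/def2-SVP//B3LYP-D3(BJ)/def2-SVP raises the barrier, counted from the separated molecules, by 4.7 kcal/mol. Then, in electronic energy in the gas phase, the change from B3LYP-D3(BJ)/def2-SVP to ωB97X-D/6-311+G(d,p)//B3LYP-D3(BJ)/def2-SVP raises the barrier, counted from the separated molecules, by 7.0 kcal/mol.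

That leaves the far end of the path, where the ring stands closed. The step shows a reaction energy that comes to -62.6 kcal/mol in electronic energy between the minima at the two ends of the path at B3LYP-D3(BJ)/def2-SVP in the gas phase. The path ends with a reaction energy that comes to -65.7 kcal/mol in electronic energy between the minima at the two ends of the path at ωB97M-V/def2-TZVP//B3LYP-D3(BJ)/def2-SVP in the gas phase.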